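`F[C:4](=[CH2:2])[CH:9]=[O:3].C1[CH:6]=[CH:5]1`

Which bonds change in this step, and how far is its reaction energy corrected?

The ring of six atoms in which the bonds change runs C2, C4, C9, O3, C5, C6, and the step as drawn is `F[C:4](=[CH2:2])[CH:9]=[O:3].C1[CH:6]=[CH:5]1>>F[C:4]1=[CH:9][O:3][C@@H:5]2C[C@@H:6]2[CH2:2]1`. The step drawn here, read from left to right, is a hetero-Diels-Alder reaction of a heterodiene with an alkene.

The heterodiene is `[CH2:2]=[C:4](F)[CH:9]=[O:3]`, an open chain of four atoms from the methylene end C2 to the aldehyde oxygen O3, with a fluorine on C4. The alkene is `[CH:5]1=[CH:6]C1`, a three-membered carbon ring whose two alkene carbons are C5 and C6, each with one hydrogen. On the product side stands `F[C:4]1=[CH:9][O:3][C@@H:5]2C[C@@H:6]2[CH2:2]1`, a six-membered ring holding one oxygen, fused at C6-C5 to a three-membered ring. Two bonds are new: C2-C6 joins the methylene end to the alkene, and O3-C5 joins the oxygen to the other alkene carbon. C2-C4 drops to a single bond, as do C9-O3 and C6-C5, and C4-C9 rises to a double bond.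

The class is one in which two molecules become one; everything here is at B3LYP-D3(BJ)/def2-SVP in the gas phase, the geometries and harmonic frequencies too; a reaction energy here is the product side's energy less the reactant side's, taken between the separate, relaxed molecules of the two sides. The electronic reaction energy of this step, -55.6 kcal/mol, becomes -49.3 kcal/mol with zero-point energy: the correction amounts to +6.3 kcal/mol. The correction is a change in zero-point energy, the energy that every vibration keeps even at absolute zero: one molecule made from two has more vibrations than the two had together. Class aside, over 22,029 computed steps in which two molecules become one, none larger than 28 non-hydrogen atoms, the middle one of the corrections is +4.5 kcal/mol; four in five stay between +3.4 kcal/mol and +5.6 kcal/mol; a step of an unknown class can go by this: add 4.5 kcal/mol to its electronic reaction energy, give or take 1.1 kcal/mol. That count is mostly of cycloadditions, though, and a whole class of any kind can lie outside its margin. +5.3 kcal/mol is the median correction of 174 counted steps of this one class; four in five of them lie from +4.9 kcal/mol to +6.0 kcal/mol; the step told here stands over that range. To estimate the reaction energy with zero-point energy of a further step of this class, add 5.3 kcal/mol to its electronic reaction energy and allow 0.7 kcal/mol, that range's farthest reach from its median; such a margin covers the correction alone and says nothing of how accurate either reaction energy is. The coarser rule, worked on this step, gives -51.1 kcal/mol where the calculation has -49.3 kcal/mol: 1.8 kcal/mol apart, outside the coarser rule's margin of 1.1 kcal/mol. The class's rule on this step: -55.6 kcal/mol plus 5.3 kcal/mol gives -50.3 kcal/mol, 1.0 kcal/mol from the computed -49.3 kcal/mol, outside the class's margin of 0.7 kcal/mol; on this step the class's rule is the closer of the two.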